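The bonds made and broken in `CC[S@:6]([CH2:3][CH3:2])=[N:7]C(=O)CC#N>>[CH2:2]=[CH2:3].CC[S:6][NH:7]C(=O)CC#N` are three: H2-N7 forms, H2-C2 breaks and C3-S6 breaks. As drawn, from left to right, this step is a syn elimination of a sulfilimine over five centres, the nitrogen taking the beta hydrogen, giving an alkene and a sulfenamide.

What is the reactant? S6 carries two ethyl groups, is drawn with a stereo mark only because the atom labels tell the two apart, and is doubly bonded to N7. One ethyl group is the reacting one: C3 is its methylene carbon, bound to S6, and C2 is its methyl carbon, which bears H2.

What sits on the nitrogen? N7 carries an acyl group, whose carbonyl carbon is joined to a methylene group that bears the cyano group. In the reactant N7 has no hydrogen.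

What comes off? C2 and C3 leave as ethene, `[CH2:2]=[CH2:3]`. C2-C3 rises to a double bond.

What remains? The other product is the sulfenamide `CC[S:6][NH:7]C(=O)CC#N`. Its sulfur has two neighbours, the carbon of an ethyl group and N7, the sulfur-nitrogen bond now being drawn single. N7 there carries the former H2 beside the acyl group.

Every structure stays as optimised in the gas phase; a solvent model changes the energy alone; one level serves throughout, B3LYP-D3(BJ)/def2-SVP, and the energies are electronic; the zero of every barrier is the reactant at its lowest located minimum. The barrier of this step is 25.9 kcal/mol in the gas phase, 28.9 kcal/mol in a conductor-like polarizable continuum model of acetonitrile, a shift of +3.0 kcal/mol with the change of medium. Across the 75 steps counted in this class, a median shift of +3.2 kcal/mol is found, and a span of +1.2 kcal/mol to +4.6 kcal/mol for eight of ten; this step belongs to those counted and lies within that span. When a further step of the class is taken up, its barrier in the gas phase plus 3.2 kcal/mol stands for the one in the conductor-like model of acetonitrile, the margin being 2.0 kcal/mol, the farthest that the span runs from its median; the margin takes up the spread of the shift: how near a continuum model comes to a real solvent is another matter; with 2.0 kcal/mol of margin on 3.2 kcal/mol, eight cases of ten share the sign of the shift, while its size runs from +1.2 kcal/mol to +4.6 kcal/mol. Taking this step as the case, 25.9 kcal/mol plus 3.2 kcal/mol is 29.1 kcal/mol, and the calculation in the conductor-like model of acetonitrile has 28.9 kcal/mol, so that 0.2 kcal/mol lies between the two, inside the margin; without the 3.2 kcal/mol of the rule the gap is 3.0 kcal/mol. This step's gas-phase barrier is better taken from ωB97M-V/def2-TZVP, which on the same geometries gives 37.3 kcal/mol.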